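In `CCOC(=O)/[CH:3]=[CH:4]/[CH2:5][Se@:1](C)=[O:8]>>CCOC(=O)[C@H:3]([CH:4]=[CH2:5])[O:8][Se:1]C`, C3-O8 forms. In the same step, C5-Se1 breaks. As drawn, from left to right, this step is a [2,3]-sigmatropic rearrangement of an allylic sulfoxide or selenoxide (the Mislow-Evans type). The reactant `CCOC(=O)/[CH:3]=[CH:4]/[CH2:5][Se@:1](C)=[O:8]` is an ethyl ester and a selenoxide in one molecule. Its chain runs from the ester carbonyl carbon through C3 and C4 to C5. C3 and C4 each carry one hydrogen and share a double bond, drawn trans, with the ester group on C3 and the methylene carbon C5 on C4. C5 is bonded to Se1. Se1 carries a methyl group, is doubly bonded to O8, and is drawn as a stereocentre. O8 and C3 share no bond in the reactant; they lie at the two ends of the chain of atoms O8, Se1, C5, C4, C3. Three further bonds change order as drawn: C3-C4 drops to a single bond, C4-C5 rises to a double bond, and Se1-O8 drops to a single bond. At the saddle point the reacting atoms form a ring of five atoms, and the ester carbonyl group is s-cis to the reacting C3-C4 double bond. The ethyl ester and the methyl group on selenium stand unchanged on both sides of the arrow. What is new in the product `[CH2:5]=[CH:4][C@H:3]([O:8][Se:1]C)C(=O)OCC` is a stereocentre at C3, which now bears hydrogen, the ester group, O8 and a vinyl group ending in the methylene carbon C5, while O8 links C3 to Se1, and Se1 now bears O8 and its methyl group. Both barriers are electronic energies in the gas phase, counted from the reactant at its lowest located minimum, on geometries from B3LYP-D3(BJ)/def2-SVP. At B3LYP-D3(BJ)/def2-SVP this step's barrier is 8.9 kcal/mol, at ωB97M-V/def2-TZVP 17.7 kcal/mol: a move by +8.8 kcal/mol. Among the 63 steps of its class computed alike the median move is +12.1 kcal/mol; between +7.2 kcal/mol and +13.2 kcal/mol lie eight of ten: this step lies inside that span. What to allow for on a next step of this class computed alike: 4.9 kcal/mol around the barrier at B3LYP-D3(BJ)/def2-SVP with the class's median added, as in eight of ten or more of these steps. For this step too the sum came within the allowance: 21.0 kcal/mol, 3.3 kcal/mol from its barrier at ωB97M-V/def2-TZVP; without the median added the miss is 8.8 kcal/mol; this step is itself among the 63 steps counted.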